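Which bonds change in the step `c1ccc([C:9]([CH:10]=[C:5]=[O:8])=[O:1])cc1.C1CC1[CH:6]=[O:4]>>c1ccc([C:9]2=[CH:10][C:5](=[O:8])[O:4][C@H:6](C3CC3)[O:1]2)cc1`, and where does its barrier stand among the steps of its class?

A phenyl group sits on C9, the carbonyl carbon of `[O:8]=[C:5]=[CH:10][C:9](=[O:1])c1ccccc1`, and O1 is the ketone oxygen on that carbon. Next to C9 stands C10, a carbon with one hydrogen that links the ketone unit to the ketene unit. C5 ends that chain: it is bonded to C10 and to O8 and carries nothing else. In the partner `[O:4]=[CH:6]C1CC1`, C6 is an aldehyde carbon. It bears one hydrogen and a cyclopropyl group, a three-membered ring of carbon atoms, and O4 is its carbonyl oxygen.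

The step drawn here, read from left to right, is a [4+2] cycloaddition of an alpha-oxoketene with a carbonyl compound to a 1,3-dioxin-4-one.

Two bonds form, and each joins one molecule to the other. O1-C6 is a new bond from the ketone oxygen to the aldehyde carbon. C5-O4 is a new bond from the ketene carbon to the aldehyde oxygen. No bond breaks. As drawn, C6-O4 drops to a single bond, O1-C9 drops to a single bond, and C10-C5 drops to a single bond, while C9-C10 rises to a double bond.

The product `[O:8]=[C:5]1[CH:10]=[C:9](c2ccccc2)[O:1][C@@H:6](C2CC2)[O:4]1` holds a new six-membered ring made of O1, C9, C10, C5, O4 and C6. In it, C6 bears O1 and O4 beside its hydrogen and its cyclopropyl group, and it is a stereocentre as drawn. C5 now bears O4 as well as O8, and C9 bears the phenyl group, O1 and its double bond to C10.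

The geometries come from B3LYP-D3(BJ)/def2-SVP; the barriers, electronic energies in the gas phase, count from the complex of the two partners. From the separated molecules this step's barrier at B3LYP/def2-SVP reads 3.2 kcal/mol; they first bind to a complex 1.2 kcal/mol below them, and from that complex the barriers here are counted. The depth of the complex is no sharp number here: in a double-zeta basis close partners borrow each other's basis functions, and that lowers both the complex and the transition state by a few kcal/mol against the separated molecules. The barrier of this step: 4.4 kcal/mol at B3LYP/def2-SVP; 6.0 kcal/mol at B3LYP-D3(BJ)/def2-SVP; the move, +1.6 kcal/mol. Its class, 248 steps computed alike, has a median of -0.7 kcal/mol for that change, with eight of ten from -1.7 kcal/mol to +1.4 kcal/mol: this step lies over the upper end of that span. In eight of ten or more of these steps the class's median, added to the barrier at B3LYP/def2-SVP, gave the barrier at B3LYP-D3(BJ)/def2-SVP to within 2.1 kcal/mol: on a next step of the class computed alike allow for that much. For this step the sum did not come within the allowance: 3.7 kcal/mol, 2.3 kcal/mol from its barrier at B3LYP-D3(BJ)/def2-SVP; without the median added the miss is 1.6 kcal/mol; this step is one of the 248 steps counted.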